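As drawn, the reactant `CCO/[CH:2]=[CH:3]/[CH2:7][O:8][C:4](N(C)C)=[CH2:6]` carries an ethoxy group on C2 and a dimethylamino group on C4, while C6 and C7 are plain methylene carbons and O8 links C7 to C4. The reacting atoms C2, C3, C7, O8, C4 and C6 form a chain whose two ends are C2 and C6. In the step, C6-C2 forms and O8-C7 breaks. C4-O8 rises to a double bond, and C7-C3 rises to a double bond. C6-C4 drops to a single bond, and C3-C2 drops to a single bond. The product `CCO[C@H:2]([CH2:6][C:4](N(C)C)=[O:8])[CH:3]=[CH2:7]` is thus an amide with a vinyl group and the ethoxy group on C2. At the saddle point the reacting atoms form a ring of six atoms in a boat shape.

The forecaster reasoned that the dimethylamino group would push electron density toward C6 and thereby bring the barrier down. It reasoned, mistakenly, that the ethoxy group would polarise its alkene in a way that mildly mismatches the two bonding termini; in fact that polarisation leaves C2 as the alkene's electron-poorer end, which matches the electron-rich C6. The boat was expected to place the substituents near the forming bond closer to one another than a chair would, so the forecaster expected this saddle point to lie above the chair. For the reaction energy, the forecaster argued that the gain of an amide carbonyl should decide the matter, and it thought that the lost conjugation of the ethoxy group with its alkene would take back a part of that gain.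

A convention comes before any energy: unless something else is named, an energy here is an electronic energy at ωB97M-V/def2-TZVP on geometries from B3LYP-D3(BJ)/def2-SVP in the gas phase, and a barrier is counted from the reactant at its lowest located minimum. For this boat saddle point the calculation finds a 27.5 kcal/mol barrier in electronic energy above the reactant at its lowest located minimum at ωB97M-V/def2-TZVP//B3LYP-D3(BJ)/def2-SVP in the gas phase. The blind forecast of 30.0 kcal/mol for the barrier in electronic energy above the reactant at its lowest located minimum at ωB97M-V/def2-TZVP//B3LYP-D3(BJ)/def2-SVP in the gas phase was 2.5 kcal/mol too high. On the energy change across the step, the blind forecast of -19.0 kcal/mol for the reaction energy in electronic energy between the separate, relaxed molecules of the two sides at ωB97M-V/def2-TZVP//B3LYP-D3(BJ)/def2-SVP in the gas phase was 11.0 kcal/mol too high.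

The same saddle point can be quoted in other kinds of energy. Zero-point energy is the vibrational energy that a molecule keeps even in its lowest vibrational state. Once it is included, going from electronic energy to electronic energy with zero-point energy at B3LYP-D3(BJ)/def2-SVP in the gas phase lowers the barrier, counted from the reactant at its lowest located minimum, by 1.8 kcal/mol. For the thermal step beyond that, going from electronic energy to enthalpy at B3LYP-D3(BJ)/def2-SVP in the gas phase lowers the barrier, counted from the reactant at its lowest located minimum, by 2.0 kcal/mol. With the harmonic entropy term added, going from electronic energy to free energy (harmonic, 1 atm) at B3LYP-D3(BJ)/def2-SVP in the gas phase moves the barrier, counted from the reactant at its lowest located minimum, by 1.0 kcal/mol, which counts as about the same. When the low modes are treated after Grimme, the result is a 26.2 kcal/mol barrier in free energy (low modes after Grimme, 1 atm) above the reactant at its lowest located minimum at ωB97M-V/def2-TZVP//B3LYP-D3(BJ)/def2-SVP in the gas phase. The other standard state leaves a 26.2 kcal/mol barrier in free energy (low modes after Grimme, 1 M) above the reactant at its lowest located minimum at ωB97M-V/def2-TZVP//B3LYP-D3(BJ)/def2-SVP in the gas phase.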